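The question is which atoms of the two molecules in this step join, and what the product carries at each of them. In `CC[C:5](C)=[C:7]=O.O=[C:2]=[CH:8]C(F)(F)F>>CC[C@:5]1(C)[C:7](=O)[C@@H:8](C(F)(F)F)[C:2]1=O`, C5 carries an ethyl group and a methyl group and is double-bonded to C7, which holds its oxygen by a double bond; C8 carries one hydrogen and a trifluoromethyl group and is double-bonded to C2, which likewise holds an oxygen by a double bond. The step drawn here, read from left to right, is a [2+2] cycloaddition of two ketenes to a cyclobutane-1,3-dione. On the left stand two separate open-chain molecules, each with two adjacent double bonds at one carbon: C7 in the one, C2 in the other. On the right stands a single molecule built on a ring of four carbons, running C5, C7, C8, C2 and back to C5. Two bonds are new: C5-C2 forms and C7-C8 forms, each joining a carbon of one reactant to a carbon of the other. C5-C7 drops to a single bond, and C8-C2 drops to a single bond. No pair of atoms bonded on the left comes apart on the right. In the product, C7 and C2 are carbonyl carbons facing each other across the ring. C5 has four carbon neighbours, C8 has three carbon neighbours and one hydrogen, and both are drawn as stereocentres.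
One set of geometries, optimised at B3LYP-D3(BJ)/def2-SVP, serves both levels; the comparison is of electronic energies in the gas phase; each reaction energy is taken between the separate, relaxed molecules of the two sides. The reaction energy of this step is -23.1 kcal/mol at B3LYP/def2-SVP, -30.6 kcal/mol at B3LYP-D3(BJ)/def2-SVP; the shift is -7.5 kcal/mol. For this class (52 counted steps), the same change of level shifts the reaction energy by -7.3 kcal/mol in the median, by -7.9 kcal/mol to -5.2 kcal/mol in eight of ten; this step is among those counted and lies inside that span. For a further step in this class, the reaction energy at B3LYP-D3(BJ)/def2-SVP is estimated as the one at B3LYP/def2-SVP less 7.3 kcal/mol, with a margin of 2.1 kcal/mol, that span's farthest reach from its median; the margin tells how well the one level can stand in for the other in this class, not how accurate either is. Applied to this step, the rule turns -23.1 kcal/mol into -30.4 kcal/mol (less 7.3 kcal/mol); at B3LYP-D3(BJ)/def2-SVP the calculation gives -30.6 kcal/mol; the difference, 0.2 kcal/mol, is inside the margin.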